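`CC(C)/[CH:2]=[S+:7]/[O-:1].C[C:3]#[C:5]C(F)F`

Notes for later, on one substituent swap. Same in both reactions: the partner `CC(C)/[CH:2]=[S+:7]/[O-:1]`, with O1 on S7 and S7 double-bonded to C2, and a triple bond between C3 and C5 with a methyl group on C3. The difluoromethyl case as drawn: `CC(C)/[CH:2]=[S+:7]/[O-:1].C[C:3]#[C:5]C(F)F>>CC(C)[C@H:2]1[S:7][O:1][C:5](C(F)F)=[C:3]1C`. The other case takes `C[C:3]#[C:5]CO` as its second partner, and the labels stay on the same atoms. C2-C3 forms and O1-C5 forms, so a ring of five atoms closes through C2, C3, C5, O1 and S7. C2-S7 drops to a single bond, and C3-C5 drops to a double bond.

The one change is the group on C5: difluoromethyl in one member, hydroxymethyl in the other. C5 takes on a new bond in this step, so the varied group sits directly on a reacting atom. What does the swap do to the barrier? What happens at each of the two new bonds?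

For the energies, the level is ωB97M-V/def2-TZVP//B3LYP-D3(BJ)/def2-SVP in the gas phase, the energies are given in electronic energy and a barrier is counted from the complex of the two partners, unless something else is named. In the calculation, from the hydroxymethyl member to the difluoromethyl member the barrier in electronic energy above the complex of the two partners at ωB97M-V/def2-TZVP//B3LYP-D3(BJ)/def2-SVP in the gas phase goes down by 1.4 kcal/mol, from 26.7 kcal/mol to 25.3 kcal/mol.

Now the two transition states, each with its reacting atoms in a ring of five, taken bond by bond. The changed group stands on C5. The bond to ask about is O1-C5. O1-C5 at the transition state of the difluoromethyl member, 2.11 Å, is shorter than that bond at the transition state of the hydroxymethyl member, 2.30 Å. Then C2-C3, at the other carbon of the triple bond. C2-C3 at the transition state of the hydroxymethyl member, 2.13 Å, is shorter than that bond at the transition state of the difluoromethyl member, 2.27 Å.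

How far have the new bonds come? For these notes, by bond order is meant the Wiberg bond order in the IAO basis, at B3LYP-D3(BJ)/def2-SVP. Side by side, the mean share of their change in bond order that the two forming bonds have made at the transition state of the hydroxymethyl member, 31%, and that at the transition state of the difluoromethyl member, 30%, are about the same. Where do the two saddle points sit on the path? The transition state is early in both members. How evenly do the two new bonds change? The synchronicity at the transition state of the hydroxymethyl member, 0.74, is smaller than that at the transition state of the difluoromethyl member, 0.93.

Where does each step end? In the calculation, the reaction energy in electronic energy between the minima at the two ends of the path at ωB97M-V/def2-TZVP//B3LYP-D3(BJ)/def2-SVP in the gas phase for the hydroxymethyl member, -45.2 kcal/mol, is higher than that for the difluoromethyl member, -48.4 kcal/mol.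

One more look at the barriers, with the method that supplied the geometries. The hydroxymethyl member has a barrier for the hydroxymethyl member of 18.8 kcal/mol in electronic energy above the complex of the two partners at B3LYP-D3(BJ)/def2-SVP in the gas phase. The difluoromethyl member has a barrier for the difluoromethyl member of 18.0 kcal/mol in electronic energy above the complex of the two partners at B3LYP-D3(BJ)/def2-SVP in the gas phase.

And the O1-C5 distance at the transition state: does it go with the barrier here?

In this pair the lower barrier in electronic energy above the complex of the two partners at ωB97M-V/def2-TZVP//B3LYP-D3(BJ)/def2-SVP in the gas phase goes with the shorter O1-C5 distance at the transition state.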